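`c1coc(-c2cn[c:1]([N:7]=[N+:3]=[N-:6])[n:2]c2)c1`

An azide group sits on C1 of a pyrimidine ring, and the ring nitrogen N2 is a direct neighbour of C1; as drawn, the step is `c1coc(-c2cn[c:1]([N:7]=[N+:3]=[N-:6])[n:2]c2)c1>>c1coc(-c2cn[c:1]3[n:7][n:3][n:6][n:2]3c2)c1`. As drawn, from left to right, this step is an azide-tetrazole ring closure.

C1 is the ring carbon between the two ring nitrogens, with N2 on one side and an unlabelled nitrogen on the other. The azide is the one group on C1, and N2 bears no substituent. The azide is a chain of three nitrogens: N7 is bonded to C1, N3 stands in the middle with a formal plus charge, and N6 is the free end with a formal minus charge. Opposite C1 in the six-membered ring is the carbon that carries the furan ring, attached through the furan carbon next to its oxygen. The two ring carbons on either side of that position each carry a hydrogen and link it to the ring nitrogens. None of the furan atoms carries a label, and the furan ring stands unchanged on both sides of the arrow.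

One molecule goes to one molecule, with nothing added or lost. The free end of the chain bonds to the ring nitrogen: N2-N6 forms, and no bond breaks. C1-N7 and N3-N6 are present on both sides of the arrow. New in the product is a five-membered ring of C1, N7, N3, N6 and N2, four nitrogens and one carbon, which shares C1 and N2 with the six-membered ring. N2 now bears N6 as its third neighbour, and the drawn product carries no formal charges.

Electronic energies in the gas phase, barriers from the reactant at its lowest located minimum; both levels on geometries from B3LYP-D3(BJ)/def2-SVP. This step's barrier reads 25.3 kcal/mol at B3LYP/def2-SVP and 24.8 kcal/mol at B3LYP-D3(BJ)/def2-SVP, a move by -0.5 kcal/mol. The class's own record, 355 steps computed alike: a median move of -0.6 kcal/mol, eight of ten from -1.0 kcal/mol to -0.5 kcal/mol: this step lies at the upper edge of that span. Add the class's median to a barrier at B3LYP/def2-SVP: in eight of ten or more of these steps the sum lay within 0.4 kcal/mol of the barrier at B3LYP-D3(BJ)/def2-SVP; on a next step of the class allow for as much. This step's own sum, 24.7 kcal/mol, misses its barrier at B3LYP-D3(BJ)/def2-SVP by 0.1 kcal/mol: within the allowance.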